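A: `C[C:12](N/[C:11](C)=[CH:4]/O)=[O:8]>>C[C@:12]12N[C@@:11]1(C)[C@H:4](O)[O:8]2` is the first reaction and `C[N:2]=[O:7].C=[C:5](C)[NH2:10]>>C=[C:5](C)[O:7][N:2](C)[NH2:10]` is the second reaction. Which has the higher barrier, the ring closure within one acetylated amino enol or the joining of nitrosomethane with an aminopropene, and does the gap between the two stay what it is on the way from electronic energy to free energy?

B: Start with the groups on the chain of the first reaction, the acetyl group included.

A: The starting molecule `C[C:12](N/[C:11](C)=[CH:4]/O)=[O:8]` is an open chain. Its acetyl group, with the carbonyl carbon C12 and the carbonyl oxygen O8, is bonded to a nitrogen that bears one hydrogen. The same nitrogen is bonded to C11, an alkene carbon with a methyl group. C11 is doubly bonded to C4, and C4 bears a hydrogen and a hydroxyl group.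

B: Name the bonds that C12 and C4 take up.

A: Two bonds form. C12-C11 forms between the carbonyl carbon and the methyl-bearing alkene carbon. C4-O8 forms between the hydroxyl-bearing carbon and the carbonyl oxygen. C11-C4 drops to a single bond, and C12-O8 drops to a single bond. At the saddle point the reacting atoms C12, C11, C4 and O8 form a ring of four atoms.

B: Describe the rings around the nitrogen in the product.

A: The product is `C[C@:12]12N[C@@:11]1(C)[C@H:4](O)[O:8]2`. It is bicyclic. A three-membered ring of the nitrogen and two carbons shares one carbon-carbon bond with a four-membered ring of three carbons and one oxygen. Both methyl groups, the hydroxyl group and the hydrogen on nitrogen are where they were. The carbonyl group and the alkene are gone, and the former carbonyl oxygen is an ether oxygen between two carbons. Every atom of the chain is in the product.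

B: Now the nitroso group.

A: The second reaction starts from two molecules. `C[N:2]=[O:7]` is nitrosomethane: a methyl group on N2, which is doubly bonded to O7. `C=[C:5](C)[NH2:10]` is a propene with an amino group: C5 carries a methyl group, a double bond to a methylene end, and the amino nitrogen N10 with two hydrogens.

B: The bond C5-N10 breaks, by the drawing; name what replaces it.

A: Two bonds form and one breaks. N2-N10 forms and ties the amino nitrogen to the nitroso nitrogen. O7-C5 forms and puts the oxygen on the carbon that bore the amino group. N2-O7 drops to a single bond. The reacting atoms N2, O7, C5 and N10 form a ring of four atoms at the saddle point. The product `C=[C:5](C)[O:7][N:2](C)[NH2:10]` is one open chain: N2 bears its methyl group, the amino group and O7, and O7 bears the propenyl carbon C5. The double bond from C5 to the methylene end stands on both sides of the arrow. Every atom of the two molecules is in the one product.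

B: Put the carbonyl group beside the nitroso group.

A: Alike: in each reaction a double bond to oxygen drops to a single bond, two bonds form, and four reacting atoms make the ring at the saddle point. Unlike: the first reaction makes a carbon-carbon and a carbon-oxygen bond and ends bicyclic, while the second reaction makes a nitrogen-nitrogen and a carbon-oxygen bond, parts a carbon-nitrogen bond and ends as an open chain. The alkene is used up in the first reaction and kept in the second reaction. As to the count of molecules and the hydrogens, two molecules go into the second reaction, one into the first reaction; in neither is a hydrogen among the atoms whose bonds form or break. The level is ωB97M-V/def2-TZVP on geometries from B3LYP-D3(BJ)/def2-SVP in the gas phase throughout; the first reaction's barriers are counted from the minimum at the reactant end of the path, the second's from the separated molecules. Temperature 298.15 K; zero-point and thermal terms from a frequency calculation at B3LYP-D3(BJ)/def2-SVP. For the first reaction, in kcal/mol: 75.0 in electronic energy, 73.5 with zero-point energy, 72.8 as an enthalpy, 75.1 as a free energy (harmonic, 1 atm), 74.4 as a free energy (low modes after Grimme, 1 M). For the second reaction, in kcal/mol: 60.0 in electronic energy, 61.9 with zero-point energy, 60.8 as an enthalpy, 74.5 as a free energy (harmonic, 1 atm), 72.7 as a free energy (low modes after Grimme, 1 M).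

B: Two molecules go in on the nitroso side, one on the acetyl side.

A: From 1 atm to 1 M: the second reaction's free-energy barrier, in which two molecules become one saddle point, falls by 1.9 kcal/mol at 298.15 K (RT ln 24.46); the first reaction's, in which one species goes in, stays as it is. What is left of the last step once the standard state is set aside, -0.7 in the first reaction and +0.1 kcal/mol in the second, is the low modes' treatment after Grimme.

B: Back to the opening question on the ring closure and the nitroso addition.

A: Between the acetylated chain and the pair of molecules, in electronic energy the first reaction's barrier is the higher by 15.0 kcal/mol, in free energy (low modes after Grimme, 1 M) by 1.7 kcal/mol: the gap has shrunk by 13.3 kcal/mol.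

B: The hydrogens on nitrogen and on the hydroxyl group keep their bonds in both drawings.

A: With a ring of four atoms at either saddle point, zero-point energy shifts the first reaction's barrier by -1.5 and the second reaction's by +1.9 kcal/mol; 3.4 kcal/mol lies between the two steps, and the lower one is the first reaction's.

B: Next the atoms N2 and N10, which start on separate molecules.

A: One chain goes in on the one side and two molecules on the other, and going from enthalpy to free energy (harmonic, 1 atm) moves the second reaction's barrier by +13.7 and the first reaction's by +2.3 kcal/mol: the second reaction's step is the higher by 11.4 kcal/mol. The acetylated chain is still one structure at its saddle point. The first reaction: translation 0.0, rotation +0.2, vibrations +2.1 kcal/mol: together the step of +2.3 kcal/mol from enthalpy to free energy (harmonic, 1 atm). Nitrosomethane and the aminopropene are one structure at theirs, tied through N2-N10 and O7-C5, the bonds that form. Of the second reaction's step of +13.7 kcal/mol from enthalpy to free energy (harmonic, 1 atm), translation gives +10.6, rotation +5.4, the vibrations -2.3 kcal/mol. Side by side, of the two steps from enthalpy to free energy, the motion of whole molecules (translation and rotation) gives +16.0 in the second reaction and +0.2 kcal/mol in the first reaction: in the second reaction the vibrations give back a part of what the lost motion costs. As in 100 of 100 pairs of this kind, the reaction from two molecules has the higher step from enthalpy to free energy. At the saddle point the two partners are one structure: what were free motions of two whole molecules are vibrations of one; that costs entropy, and so free energy at 298.15 K.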